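Trust nothing yet; start at the reactant end, with every bond as drawn: `CC(C)/[CH:8]=[S+:4]/[O-:1].C/[CH:3]=[CH:7]\c1ccoc1>>CC(C)[C@H:8]1[S:4][O:1][C@@H:7](c2ccoc2)[C@H:3]1C`. As drawn, from left to right, this step is a 1,3-dipolar cycloaddition of a sulfine (a thiocarbonyl oxide) to an alkene.

Read the left side atom by atom. In `CC(C)/[CH:8]=[S+:4]/[O-:1]` C8 carries the isopropyl group and one hydrogen and is doubly bonded to S4. S4 carries the formal positive charge and is singly bonded to O1, which carries the formal negative charge. In `C/[CH:3]=[CH:7]\c1ccoc1` a double bond joins C3 to C7. C3 carries a methyl group, and C7 carries a furan ring, attached through one of its ring carbons.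

Now the right side. In `CC(C)[C@H:8]1[S:4][O:1][C@@H:7](c2ccoc2)[C@H:3]1C` C8 is bonded to C3, O1 is bonded to C7, and C8, S4, O1, C7 and C3 make up a five-membered ring with no formal charge left on S4 or O1. Two bonds form, then: C8-C3 and O1-C7. C8-S4 drops to a single bond, and C3-C7 drops to a single bond. The methyl group on C3, the furan ring on C7 and the isopropyl group on C8 stay attached where they were.

Drawings give the bonds; the path has to come from the calculation. Before any number is accepted, its terms must be plain: the level is B3LYP-D3(BJ)/def2-SVP in the gas phase and the energies are given in electronic energy, unless something else is named; a barrier is counted from the complex of the two partners. Bond orders need the same care: the bond orders are of Wiberg's kind, in the IAO basis.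

How far apart do C8 and C3 stand, and O1 and C7? At 25% of the stretch of the path in which the bonds change the electronic energy at B3LYP-D3(BJ)/def2-SVP in the gas phase is 15.9 kcal/mol above the complex of the two partners, with C8-C3 at 2.37 Å (bond order 0.21), O1-C7 at 2.50 Å (0.12).

Where does the transition state lie? The transition state lies at 41% of the stretch of the path in which the bonds change. How high does it stand? The calculation places it at an 18.1 kcal/mol barrier in electronic energy above the complex of the two partners at B3LYP-D3(BJ)/def2-SVP in the gas phase. For a second opinion on that height, take a 26.0 kcal/mol barrier in electronic energy above the complex of the two partners at ωB97M-V/def2-TZVP//B3LYP-D3(BJ)/def2-SVP in the gas phase. How far have the bond changes come at that point? Judged by how far the bond changes have come at the transition state, 34% on average (under 40% early, over 60% late), the transition state is early; the per cent of the stretch says where it lies on the way, which is another measure.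

Do C8-C3 and O1-C7 change together, or one after the other? Along the path O1-C7 lags behind C8-C3. At what point does each of the two reach the middle of its change? C8-C3 reaches half of its change at 44% of the stretch of the path in which the bonds change, and O1-C7 reaches half of its change at 64% of that stretch. Along the path the bonds change in one stage.

Where do C8-C3 and O1-C7 stand once the stretch has run out? At 100% of the stretch of the path in which the bonds change the electronic energy at B3LYP-D3(BJ)/def2-SVP in the gas phase is 20.2 kcal/mol below the complex of the two partners, with C8-C3 at 1.57 Å (bond order 0.97), O1-C7 at 1.54 Å (0.87). At 100% of that stretch the path is not yet at its end: the energy there lies 11.0 kcal/mol above the minimum at the product end of the path. The calculation assigns the step a -31.2 kcal/mol reaction energy in electronic energy between the minima at the two ends of the path at B3LYP-D3(BJ)/def2-SVP in the gas phase. The def2-SVP basis is too small for the bonds of oxidised sulfur. B3LYP-D3(BJ)/def2-SVP puts this step's reaction energy too low: on the same geometries ωB97M-V/def2-TZVP gives -28.0 kcal/mol.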